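I read the step as drawn: `COC[N:7]=[N+:4]=[N-:6].Fc1ccccc1[C:1]#[CH:3]>>COC[n:7]1[n:4][n:6][cH:3][c:1]1-c1ccccc1F`. N7 is the azide nitrogen that carries the methoxymethyl group. N4 is the middle nitrogen, with the positive formal charge. N6 is the end nitrogen, with the negative formal charge, and it carries no substituent. On the alkyne, C1 carries the fluorophenyl group, with the fluorine on the ring carbon next to the point of attachment. C3 is the end carbon and carries a hydrogen. I commit to the bonds: N7-C1 forms and N6-C3 forms. The product has a five-membered ring of N7, N4, N6, C3 and C1.

The step drawn here, read from left to right, is a 1,3-dipolar cycloaddition of an azide to an alkyne.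

Now the geometry. The saddle point and the minima on both sides were optimised at B3LYP-D3(BJ)/def2-SVP. At the saddle point, the reacting atoms form a ring of five atoms. Every other level here is a single point on those geometries. How high is the barrier at the geometry's own level? What is the reaction energy? How far do both numbers differ from level to level?

The setting, unless another is named: electronic energy, B3LYP-D3(BJ)/def2-SVP, the gas phase, with a barrier measured from the separated molecules. The calculation finds an 11.4 kcal/mol barrier at B3LYP-D3(BJ)/def2-SVP in the gas phase, in electronic energy, above the separated molecules. Beside that I write a -76.1 kcal/mol reaction energy at B3LYP-D3(BJ)/def2-SVP in the gas phase, in electronic energy, between the separate, relaxed molecules of the two sides.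

I take the single points next, one functional after another. I start by keeping the functional of the geometry and changing the basis set. This single point returns a 15.9 kcal/mol barrier at B3LYP-D3(BJ)/def2-TZVP//B3LYP-D3(BJ)/def2-SVP in the gas phase, in electronic energy, above the separated molecules. Its partner number is a -66.4 kcal/mol reaction energy at B3LYP-D3(BJ)/def2-TZVP//B3LYP-D3(BJ)/def2-SVP in the gas phase, in electronic energy, between the separate, relaxed molecules of the two sides. In electronic energy in the gas phase, the change from B3LYP-D3(BJ)/def2-SVP to B3LYP-D3(BJ)/def2-TZVP//B3LYP-D3(BJ)/def2-SVP raises the barrier, counted from the separated molecules, by 4.5 kcal/mol.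

Now I change the functional. The next one comes with two basis sets, and I take them in turn. I get a 14.9 kcal/mol barrier at ωB97X-D/def2-SVP//B3LYP-D3(BJ)/def2-SVP in the gas phase, in electronic energy, above the separated molecules. With it goes a -82.7 kcal/mol reaction energy at ωB97X-D/def2-SVP//B3LYP-D3(BJ)/def2-SVP in the gas phase, in electronic energy, between the separate, relaxed molecules of the two sides. In electronic energy in the gas phase, the change from B3LYP-D3(BJ)/def2-SVP to ωB97X-D/def2-SVP//B3LYP-D3(BJ)/def2-SVP raises the barrier, counted from the separated molecules, by 3.5 kcal/mol.

The second basis set brings a 16.7 kcal/mol barrier at ωB97X-D/6-311+G(d,p)//B3LYP-D3(BJ)/def2-SVP in the gas phase, in electronic energy, above the separated molecules. I note a -75.9 kcal/mol reaction energy at ωB97X-D/6-311+G(d,p)//B3LYP-D3(BJ)/def2-SVP in the gas phase, in electronic energy, between the separate, relaxed molecules of the two sides. In electronic energy in the gas phase, the change from B3LYP-D3(BJ)/def2-SVP to ωB97X-D/6-311+G(d,p)//B3LYP-D3(BJ)/def2-SVP raises the barrier, counted from the separated molecules, by 5.3 kcal/mol.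

Another functional now. The calculation has a 16.9 kcal/mol barrier at M06-2X/6-311+G(d,p)//B3LYP-D3(BJ)/def2-SVP in the gas phase, in electronic energy, above the separated molecules. Next to it stands a -74.5 kcal/mol reaction energy at M06-2X/6-311+G(d,p)//B3LYP-D3(BJ)/def2-SVP in the gas phase, in electronic energy, between the separate, relaxed molecules of the two sides. In electronic energy in the gas phase, the change from B3LYP-D3(BJ)/def2-SVP to M06-2X/6-311+G(d,p)//B3LYP-D3(BJ)/def2-SVP raises the barrier, counted from the separated molecules, by 5.5 kcal/mol.

One functional remains. Here I find a 15.1 kcal/mol barrier at PBE0-D3(BJ)/def2-TZVP//B3LYP-D3(BJ)/def2-SVP in the gas phase, in electronic energy, above the separated molecules. I pair it with a -77.3 kcal/mol reaction energy at PBE0-D3(BJ)/def2-TZVP//B3LYP-D3(BJ)/def2-SVP in the gas phase, in electronic energy, between the separate, relaxed molecules of the two sides. In electronic energy in the gas phase, the change from B3LYP-D3(BJ)/def2-SVP to PBE0-D3(BJ)/def2-TZVP//B3LYP-D3(BJ)/def2-SVP raises the barrier, counted from the separated molecules, by 3.7 kcal/mol.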